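`C[O:3][CH2:2][CH:5](N)[C:7](C)(C)C`

Start with the ring of four atoms that the reacting atoms form at the transition state, C2, O3, C5 and C7, and take from the drawing only what it shows: `C[O:3][CH2:2][CH:5](N)[C:7](C)(C)C>>C[O:3][CH:5](N)[CH2:2][C:7](C)(C)C`. On the left, C2 carries the methoxy group through O3, while C5 carries the amino group and C7, the carbon with three methyl groups. On the right, O3 and the amino group share C5, and C7 stands on C2. C2 and C5 are joined to each other on both sides. So the methoxy group and the tert-butyl group trade places across that pair of carbons.

Four bonds are at stake. C7-C5 breaks and C2-O3 breaks. C7-C2 forms and C5-O3 forms. The drawing shows the two ends of the path and stops there. What lies between them takes numbers, and numbers take terms: the level is B3LYP-D3(BJ)/def2-SVP in the gas phase and the energies are given in electronic energy, unless something else is named; a barrier is counted from the minimum at the reactant end of the path. Likewise, the bond orders are of Wiberg's kind, in the IAO basis.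

A sceptic asks for the position of the summit straight away. Where does the transition state lie? The transition state lies at 44% of the stretch of the path in which the bonds change. And how far have the four bonds of the ring moved at that spot, taken as a group? The four forming and breaking bonds have made 49% of their change in bond order at the transition state, on average: by that measure (under 40% early, over 60% late) it is central; where it lies on the way, in per cent of the stretch, is another measure. What do C7-C2, C5-O3, C7-C5 and C2-O3 each look like there? 44% into the stretch of the path in which the bonds change, the electronic energy at B3LYP-D3(BJ)/def2-SVP in the gas phase stands at 84.3 kcal/mol above the minimum at the reactant end of the path; C7-C2 is 2.15 Å long (bond order 0.38), C5-O3 is 2.42 Å long (0.10), C7-C5 is 2.41 Å long (0.21), C2-O3 is 1.99 Å long (0.31).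

The climb comes out as a barrier of 84.3 kcal/mol in electronic energy above the minimum at the reactant end of the path at B3LYP-D3(BJ)/def2-SVP in the gas phase. Right beside it stands a barrier of 91.7 kcal/mol in electronic energy above the minimum at the reactant end of the path at ωB97M-V/def2-TZVP//B3LYP-D3(BJ)/def2-SVP in the gas phase.

Do the bonds change together or one after the other, and where does that leave C5-O3? Along the path C7-C2 changes before C5-O3. Likewise, along the path C7-C5 changes before C5-O3, and along the path C5-O3 lags behind C2-O3. The path runs in one stage.

Now the far side of the summit. How much is left of C7-C5 and C2-O3 there, and how much of C5-O3 exists? 51% into the stretch of the path in which the bonds change, the electronic energy at B3LYP-D3(BJ)/def2-SVP in the gas phase stands at 79.9 kcal/mol above the minimum at the reactant end of the path; C7-C2 is 2.01 Å long (bond order 0.58), C5-O3 is 2.38 Å long (0.20), C7-C5 is 2.45 Å long (0.10), C2-O3 is 2.12 Å long (0.15).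

Is C5-O3 complete at the last point of the stretch? 100% into that stretch the energy stands at 9.9 kcal/mol; C7-C2 is 1.54 Å long (bond order 0.97), C5-O3 is 1.72 Å long (0.73), C7-C5 is 2.68 Å long (0.00), C2-O3 is 2.39 Å long (0.01).

Still, the point at 100% of that stretch is not the path's end: its energy stands 17.3 kcal/mol above the minimum at the product end of the path. The calculation gives a -7.4 kcal/mol reaction energy in electronic energy between the minima at the two ends of the path at B3LYP-D3(BJ)/def2-SVP in the gas phase.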